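In the reaction `CN(C)c1ccc([S@:2]([CH2:1][CH:6]=[CH2:9])=[O:8])cc1>>CN(C)c1ccc([S:2][O:8][CH2:9][CH:6]=[CH2:1])cc1`, sulfur S2 of the left-hand molecule carries three groups: the oxygen O8, the methylene carbon C1 of an allyl group, and a phenyl ring with a dimethylamino group para to sulfur. As drawn, from left to right, this step is a [2,3]-sigmatropic rearrangement of an allylic sulfoxide or selenoxide (the Mislow-Evans type). The reactant is an allyl aryl sulfoxide whose sulfur is a stereocentre of specified configuration. Its allyl chain runs from C1, bonded to S2, through the methine carbon C6 to the terminal methylene carbon C9, with the double bond between C6 and C9. The right-hand molecule is an allyl sulfenate ester: S2 has two neighbours, the aryl ring and O8, and O8 is bonded to C9. The bond C9-O8 is new on the product side, and the bond C1-S2 is gone. C6-C1 rises to a double bond, which makes C1 the terminal methylene carbon of the product's allyl group. C9-C6 drops to a single bond, and C9 is the methylene carbon attached to oxygen. S2-O8 drops to a single bond. The product as drawn has no stereocentre at S2. All energies are electronic energies in the gas phase; the two levels differ in how the energy is computed, not in the structures: the geometries are those of B3LYP-D3(BJ)/def2-SVP; by reaction energy is meant the difference between the reactant and the product, each at its lowest located minimum. The reaction energy of this step is -9.0 kcal/mol at B3LYP-D3(BJ)/def2-SVP, 2.4 kcal/mol at B3LYP-D3(BJ)/def2-TZVP; the shift is +11.4 kcal/mol; the two levels give the reaction energy opposite signs. Among the 191 steps counted for this class, the same change of level shifts the reaction energy by +11.6 kcal/mol in the median, by +6.4 kcal/mol to +13.1 kcal/mol in eight of ten; this step, one of those counted, lies inside that span. Given a further step of the class, the estimate of the reaction energy at B3LYP-D3(BJ)/def2-TZVP is the value at B3LYP-D3(BJ)/def2-SVP plus 11.6 kcal/mol, with a margin of 5.2 kcal/mol, as far as that span reaches from the median; it is the shift's spread that the margin measures: how near either level comes to the true value is another matter. For this step the rule yields -9.0 kcal/mol plus 11.6 kcal/mol, that is 2.6 kcal/mol; the value computed at B3LYP-D3(BJ)/def2-TZVP is 2.4 kcal/mol, 0.2 kcal/mol away, inside the margin; without the median shift the two values lie 11.4 kcal/mol apart.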